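`C1CC1[N+:4](=[CH2:7])[O-:9].COC(=O)C[C:3]#[C:5]C`

I start with the ring of five reacting atoms at the saddle point, C7, N4, O9, C5 and C3, in this step: `C1CC1[N+:4](=[CH2:7])[O-:9].COC(=O)C[C:3]#[C:5]C>>COC(=O)C[C:3]1=[C:5](C)[O:9][N:4](C2CC2)[CH2:7]1`. The step drawn here, read from left to right, is a 1,3-dipolar cycloaddition of a nitrone to an alkyne.

Now I read the structures. C7 is a methylene end, double-bonded to N4. N4 carries the positive charge, the cyclopropyl ring and O9, and O9 carries the negative charge. In the other molecule, C3 and C5 are joined by a triple bond. C3 carries the arm with the ester group, and C5 carries a methyl group. I commit to the bonds now. C7-C3 forms. O9-C5 forms. That makes two new bonds. C7-N4 drops to a single bond. C3-C5 drops to a double bond. The product holds a five-membered ring.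

The saddle point and the minima on both sides were optimised at B3LYP-D3(BJ)/def2-SVP. Every other level is a single point on those structures. What does each level do to the barrier? How high is the barrier at each one? What is the reaction energy at each one?

I fix the convention: here the level is B3LYP-D3(BJ)/def2-SVP in the gas phase, energies are told in electronic energy and a barrier is measured from the separated molecules, save where something else is named.

I take the shifts next, starting with the dispersion term. At B3LYP-D3(BJ)/def2-SVP, in electronic energy, the D3(BJ) dispersion term lowers the barrier, counted from the separated molecules, by 9.9 kcal/mol. Now I change the basis set. Set against B3LYP-D3(BJ)/def2-SVP, B3LYP/6-31G(d)//B3LYP-D3(BJ)/def2-SVP raises the barrier, counted from the separated molecules, by 9.1 kcal/mol (this shift includes the effect of dropping the dispersion correction); both barriers are in electronic energy in the gas phase. Now I take another functional and another basis set. Set against B3LYP-D3(BJ)/def2-SVP, M06-2X/6-311+G(d,p)//B3LYP-D3(BJ)/def2-SVP raises the barrier, counted from the separated molecules, by 5.2 kcal/mol; both barriers are in electronic energy in the gas phase. One more pairing remains. Set against B3LYP-D3(BJ)/def2-SVP, ωB97X-D/def2-TZVP//B3LYP-D3(BJ)/def2-SVP raises the barrier, counted from the separated molecules, by 7.4 kcal/mol; both barriers are in electronic energy in the gas phase.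

Now I want the barriers themselves, in the same order. I begin where the structures were found, with a barrier of 7.4 kcal/mol above the separated molecules, in electronic energy at B3LYP-D3(BJ)/def2-SVP in the gas phase. Next I note a barrier of 17.3 kcal/mol above the separated molecules, in electronic energy at B3LYP/def2-SVP//B3LYP-D3(BJ)/def2-SVP in the gas phase. I write down a barrier of 16.5 kcal/mol above the separated molecules, in electronic energy at B3LYP/6-31G(d)//B3LYP-D3(BJ)/def2-SVP in the gas phase. Then comes a barrier of 12.6 kcal/mol above the separated molecules, in electronic energy at M06-2X/6-311+G(d,p)//B3LYP-D3(BJ)/def2-SVP in the gas phase. I finish this list with a barrier of 14.8 kcal/mol above the separated molecules, in electronic energy at ωB97X-D/def2-TZVP//B3LYP-D3(BJ)/def2-SVP in the gas phase.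

The other end of the step remains, and I keep the same order. I begin again where the structures were found, with a reaction energy that comes to -51.1 kcal/mol between the separate, relaxed molecules of the two sides, in electronic energy at B3LYP-D3(BJ)/def2-SVP in the gas phase. Next I note a reaction energy that comes to -43.5 kcal/mol between the separate, relaxed molecules of the two sides, in electronic energy at B3LYP/def2-SVP//B3LYP-D3(BJ)/def2-SVP in the gas phase. I write down a reaction energy that comes to -45.5 kcal/mol between the separate, relaxed molecules of the two sides, in electronic energy at B3LYP/6-31G(d)//B3LYP-D3(BJ)/def2-SVP in the gas phase. Then comes a reaction energy that comes to -50.4 kcal/mol between the separate, relaxed molecules of the two sides, in electronic energy at M06-2X/6-311+G(d,p)//B3LYP-D3(BJ)/def2-SVP in the gas phase. I close with a reaction energy that comes to -50.2 kcal/mol between the separate, relaxed molecules of the two sides, in electronic energy at ωB97X-D/def2-TZVP//B3LYP-D3(BJ)/def2-SVP in the gas phase.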